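In `C[C:1](C)=[CH:5]N.N[CH:2]=[O:3]>>C[C:1]1(C)[CH:2](N)[O:3][CH:5]1N`, two methyl groups sit on C1, an amino group and a hydrogen sit on C5, and an amino group and a hydrogen sit on C2, whose remaining neighbour is O3. Sorted by what happens to the bonds, this step stands with steps that start from two molecules, from a public data set, recomputed alike, in which likewise a carbon-carbon bond forms, a carbon-oxygen bond forms, a carbon-carbon double bond becomes a single bond and a carbon-oxygen double bond becomes a single bond. The sorting looks at the changing bonds and at which of them share an atom, at nothing beyond in the molecules; the members hold up to 10 non-hydrogen atoms. One molecule is an enamine, with C1 and C5 at the two ends of its carbon-carbon double bond. The other is formamide, with C2 and O3 as its carbonyl group. C1 carries no hydrogen, and O3 carries nothing beyond its bond to C2. The amino nitrogen of the enamine stands directly on C5, the alkene carbon that receives the oxygen, and the amide nitrogen stands directly on C2, the carbonyl carbon that receives C1. Two bonds form between the molecules: C1-C2 joins the dimethyl-bearing carbon to the carbonyl carbon, and C5-O3 joins the amine-bearing carbon to the carbonyl oxygen. C1-C5 drops to a single bond, and C2-O3 drops to a single bond. At the saddle point the reacting atoms form a ring of four atoms. The product is an oxetane, a new ring of four atoms, in which O3 links C2 and C5, C1 has four carbon neighbours, and C2 and C5 each bear oxygen and nitrogen on the same carbon. Gas phase, electronic energies, barriers from the separated molecules; the geometries come from B3LYP-D3(BJ)/def2-SVP. This step's barrier is 46.5 kcal/mol at B3LYP/def2-SVP and 40.0 kcal/mol at B3LYP-D3(BJ)/def2-SVP: it moves by -6.5 kcal/mol. That move has a median of -5.7 kcal/mol in its class (193 steps computed alike) and runs from -7.1 kcal/mol to -4.8 kcal/mol in eight of ten: this step lies inside that span. Take the barrier at B3LYP/def2-SVP of a next step computed alike and add the median of its class; the barrier at B3LYP-D3(BJ)/def2-SVP should lie within 1.4 kcal/mol of that: it held in eight of ten or more of these steps. For this step the sum of 46.5 kcal/mol and the median is 40.8 kcal/mol; the barrier at B3LYP-D3(BJ)/def2-SVP is 40.0 kcal/mol, 0.8 kcal/mol away, within the allowance; without the median the distance is 6.5 kcal/mol. This step belongs to the 193 steps counted.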